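Which bonds have to be made and broken in `CC(C)C[C@H:8]1[CH2:1][C:7](=O)[CH2:6]1>>CC(C)C[CH:8]=[CH2:6].O=[C:7]=[CH2:1]`?

The step drawn here, read from left to right, is a [2+2] cycloreversion of a cyclobutanone to a ketene and an alkene.

C1-C8 and C6-C7 are the two bonds that break, and no pair of atoms that stands apart in the reactant becomes bonded. The reactant `CC(C)C[CH:8]1[CH2:1][C:7](=O)[CH2:6]1` is a ring of four carbons: C7 carries the carbonyl oxygen and has the methylene carbons C1 and C6 as its neighbours, and C8 closes the ring between C1 and C6. C8 bears one hydrogen and an isobutyl group, and it is not a stereocentre, since only the labels tell C1 from C6. C1-C7 rises to a double bond in the ketene `[CH2:1]=[C:7]=O`, with C1 as its methylene end and C7 double-bonded to oxygen. C8-C6 rises to a double bond in the alkene `[CH2:6]=[CH:8]CC(C)C`, with C6 as its methylene end.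

As its zero a barrier has the reactant at its lowest located minimum; a solvent model enters by single points alone, on the geometries optimised in the gas phase; every barrier here is an electronic energy at B3LYP-D3(BJ)/def2-SVP. For this step a barrier of 42.8 kcal/mol in a conductor-like polarizable continuum model of acetonitrile stands beside one of 43.8 kcal/mol in the SMD (solvation model based on density) continuum model of acetonitrile; the shift with the change of model is +1.0 kcal/mol. In the class as counted, 53 steps, this change of model moves the barrier by +1.1 kcal/mol in the median; +0.8 kcal/mol to +1.4 kcal/mol covers eight of ten steps; this step belongs to those counted and lies within that span. For a further step that belongs to this class, the class's rule gives that step's barrier in the SMD model of acetonitrile as the one in the conductor-like model of acetonitrile plus 1.1 kcal/mol, plus or minus 0.3 kcal/mol, the span's greatest distance from the median; the margin is on the shift alone, not on how true either model is. Worked through for this step, 42.8 kcal/mol plus 1.1 kcal/mol equals 43.9 kcal/mol; computed in the SMD model of acetonitrile, the barrier is 43.8 kcal/mol; the two lie 0.1 kcal/mol apart, inside the margin; the barrier in the conductor-like model of acetonitrile, left as it is, lies 1.0 kcal/mol from the value computed in the SMD model of acetonitrile.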